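On seeing the two structures, the forecaster thought of a cycloaddition in which a three-atom unit adds across a terminal double bond. What can be read off the drawings is this. In `CC(=O)[C:2]#[N+:7][O-:5]` the carbon C2 bears an acetyl group and is joined through the nitrogen N7 to the oxygen O5. In `C=CC[CH:4]=[CH2:9]` the carbon C4 carries the methylene group that leads to a second vinyl group, and C9 is the unsubstituted end of the reacting alkene. In `C=CC[C@@H:4]1[C:2](C(C)=O)=[N:7][O:5][CH2:9]1` these five atoms make up a five-membered ring. The bond C2-C4 forms, and the bond O5-C9 forms in the same step. To fix the names, partner A is `CC(=O)[C:2]#[N+:7][O-:5]`, which bears C2, O5 and N7, and partner B is `C=CC[CH:4]=[CH2:9]`, which bears C4 and C9.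

The forecaster reasoned that no bond is broken outright, so that the reaction should release a good deal of energy. From that it inferred that the transition state would be early, and that both new bonds would still be long there. The forecaster argued that the acetyl group pulls electron density out of the three-atom unit and should make its carbon end the electrophilic one. For the contact at that carbon it expected the shorter of the two distances, and for the contact at oxygen it expected the longer one. On the barrier, the forecaster thought that additions of this kind to plain alkenes cost a moderate amount of energy. It reasoned that the acetyl group should take something off that amount.

The geometry of the saddle point comes before any energy. There the reacting atoms form a ring of five atoms, and along the path the bonds change in one stage. At the carbon end of partner A the optimised structure has C2-C4 at 2.22 Å at the transition state, against C2-C4 at 1.51 Å at the product end of the path. The blind forecast of 2.20 Å for C2-C4 at the transition state came out 0.02 Å too short, which counts as a hit. At the oxygen end the same structure places O5-C9 at 2.47 Å, and the closed ring has O5-C9 at 1.45 Å at the product end of the path. For this second contact, the blind forecast of 2.40 Å for O5-C9 at the transition state came out 0.07 Å too short, which counts as a hit.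

How far the electrons have moved at these distances is a separate question, and it needs a convention: the charges are IAO charges and the bond orders are of Wiberg's kind, in the IAO basis, at B3LYP-D3(BJ)/def2-SVP. By this count C2-C4 stands at 27% of its change in bond order at the transition state, and O5-C9 stands at 20% of its change in bond order. The calculation adds that on average the two forming bonds stand at 23% of their change in bond order. The bonds within the two partners that give up order are found as C2-N7 with a bond order of 2.04 and C4-C9 with a bond order of 1.70. As to where the saddle point lies along the way, the blind forecast that the transition state would be early holds: this is an early transition state.

The energies remain. Their convention is stated once: energies are given in electronic energy at ωB97M-V/def2-TZVP//B3LYP-D3(BJ)/def2-SVP in the gas phase, unless something else is named, and a barrier is counted from the separated molecules. The overall change appears as a reaction energy of -54.5 kcal/mol in electronic energy between the separate, relaxed molecules of the two sides at ωB97M-V/def2-TZVP//B3LYP-D3(BJ)/def2-SVP in the gas phase. At the level of the geometry the climb can be split into the cost of deforming each partner and what they recover from each other: the 17.1 kcal/mol of electronic energy to distort partner A, the 5.4 kcal/mol of electronic energy to distort partner B and the electronic interaction energy of -16.9 kcal/mol between them add up to the barrier of 5.6 kcal/mol in electronic energy above the separated molecules at B3LYP-D3(BJ)/def2-SVP in the gas phase. A continuum of acetonitrile has its own effect on this number, for going from the gas phase to the SMD (solvation model based on density) continuum model of acetonitrile at B3LYP-D3(BJ)/def2-SVP, in electronic energy, raises the barrier, counted from the separated molecules, by 1.6 kcal/mol. Single points on the fixed geometry with other functionals give a barrier of 8.4 kcal/mol in electronic energy above the separated molecules at PBE0-D3(BJ)/def2-TZVP//B3LYP-D3(BJ)/def2-SVP in the gas phase and a barrier of 12.7 kcal/mol in electronic energy above the separated molecules at M06-2X/def2-TZVP//B3LYP-D3(BJ)/def2-SVP in the gas phase. The reference value of this discussion is a barrier of 10.5 kcal/mol in electronic energy above the separated molecules at ωB97M-V/def2-TZVP//B3LYP-D3(BJ)/def2-SVP in the gas phase. Against that value, the blind forecast of 11.5 kcal/mol for the barrier in electronic energy above the separated molecules at ωB97M-V/def2-TZVP//B3LYP-D3(BJ)/def2-SVP in the gas phase came out 1.0 kcal/mol too high, which counts as a hit.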